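Start with what the drawing itself shows: `C[S@+:8]([CH2-:9])[CH2:6][CH2:1]c1ccc(Cl)cc1>>C[S:8][CH3:9].Clc1ccc([CH:1]=[CH2:6])cc1`. Sulfur S8 carries a formal positive charge and three carbons: a methyl group, the methylene C9 with its formal negative charge, and the chain carbon C6. C6 is joined to C1, and C1 bears the para-chlorophenyl ring and the hydrogen H1. Which bonds must change? H1-C9 forms, H1-C1 breaks and C6-S8 breaks, while C1-C6 gains double-bond character. As drawn, from left to right, this step is an alpha',beta elimination of a free sulfonium ylide over five centres, the ylide carbon taking the beta hydrogen, giving an alkene and a sulfide.

What could be said from these structures alone? From the structures one would expect C9 to be a strong base. The forecaster reasoned that H1 should be easy to take, since negative character at C1 could spread into the chlorophenyl ring. The forecaster argued that sulfur should leave readily and that charge separation should be lost along the path. A barrier under those of eliminations that must generate charge would be expected. The forecaster thought the reaction energy should favour the products. It reasoned that a weak carbon-sulfur bond should give way to a strong carbon-hydrogen bond and a conjugated carbon-carbon pi bond, and that the charges should cancel.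

Before any number, one has to know what is being counted: barriers are counted from the reactant at its lowest located minimum; unless something else is named they are given in electronic energy, in the gas phase, at ωB97M-V/def2-TZVP//B3LYP-D3(BJ)/def2-SVP. How high is the saddle point, then? The calculation arrives at a barrier of 16.9 kcal/mol in electronic energy above the reactant at its lowest located minimum at ωB97M-V/def2-TZVP//B3LYP-D3(BJ)/def2-SVP in the gas phase. The blind forecast of 20.0 kcal/mol for the barrier in electronic energy above the reactant at its lowest located minimum at ωB97M-V/def2-TZVP//B3LYP-D3(BJ)/def2-SVP in the gas phase lies 3.1 kcal/mol over the calculated value.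

Is that the only honest figure? Next comes a barrier of 15.0 kcal/mol in electronic energy with zero-point energy above the reactant at its lowest located minimum at ωB97M-V/def2-TZVP//B3LYP-D3(BJ)/def2-SVP in the gas phase. Heat content is the next question, and here the path shows a barrier of 14.3 kcal/mol in enthalpy above the reactant at its lowest located minimum at ωB97M-V/def2-TZVP//B3LYP-D3(BJ)/def2-SVP in the gas phase. The free-energy picture begins with a barrier of 16.1 kcal/mol in free energy (harmonic, 1 atm) above the reactant at its lowest located minimum at ωB97M-V/def2-TZVP//B3LYP-D3(BJ)/def2-SVP in the gas phase. What of the low modes? Their treatment leads to a barrier of 15.8 kcal/mol in free energy (low modes after Grimme, 1 atm) above the reactant at its lowest located minimum at ωB97M-V/def2-TZVP//B3LYP-D3(BJ)/def2-SVP in the gas phase. The standard state of a free energy for dissolved molecules is the reference concentration at which that free energy is stated. With that reference, the figure reads as a barrier of 15.8 kcal/mol in free energy (low modes after Grimme, 1 M) above the reactant at its lowest located minimum at ωB97M-V/def2-TZVP//B3LYP-D3(BJ)/def2-SVP in the gas phase.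

Does the electronic barrier depend on the method? On the geometries optimised at B3LYP-D3(BJ)/def2-SVP, the saddle point's and those of the minima on both sides, the barrier in electronic energy above the reactant at its lowest located minimum in the gas phase comes to 8.6 kcal/mol at B3LYP-D3(BJ)/def2-SVP, 10.8 kcal/mol at B3LYP/6-31G(d), 12.6 kcal/mol at B3LYP-D3(BJ)/def2-TZVP, 9.3 kcal/mol at PBE0-D3(BJ)/def2-SVP and 16.9 kcal/mol at ωB97M-V/def2-TZVP. Taking the shifts one by one, in electronic energy in the gas phase, the change from B3LYP-D3(BJ)/def2-SVP to B3LYP/6-31G(d)//B3LYP-D3(BJ)/def2-SVP raises the barrier, counted from the reactant at its lowest located minimum, by 2.2 kcal/mol. For the wider basis, in electronic energy in the gas phase, the change from B3LYP-D3(BJ)/def2-SVP to B3LYP-D3(BJ)/def2-TZVP//B3LYP-D3(BJ)/def2-SVP raises the barrier, counted from the reactant at its lowest located minimum, by 4.0 kcal/mol. For the other functional, in electronic energy in the gas phase, the change from B3LYP-D3(BJ)/def2-SVP to PBE0-D3(BJ)/def2-SVP//B3LYP-D3(BJ)/def2-SVP moves the barrier, counted from the reactant at its lowest located minimum, by 0.7 kcal/mol, which counts as about the same.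

Last, does a surrounding continuum move it? Going from the gas phase to a conductor-like polarizable continuum model of acetonitrile at B3LYP-D3(BJ)/def2-SVP, in electronic energy, moves the barrier, counted from the reactant at its lowest located minimum, by 0.7 kcal/mol, which counts as about the same. A second model of that solvent tells its own part: going from the gas phase to the SMD (solvation model based on density) continuum model of acetonitrile at B3LYP-D3(BJ)/def2-SVP, in electronic energy, moves the barrier, counted from the reactant at its lowest located minimum, by 0.9 kcal/mol, which counts as about the same. The other solvent remains to be checked: going from the gas phase to a conductor-like polarizable continuum model of toluene at B3LYP-D3(BJ)/def2-SVP, in electronic energy, moves the barrier, counted from the reactant at its lowest located minimum, by 0.4 kcal/mol, which counts as about the same, and going from the gas phase to the SMD (solvation model based on density) continuum model of toluene at B3LYP-D3(BJ)/def2-SVP, in electronic energy, moves the barrier, counted from the reactant at its lowest located minimum, by 0.4 kcal/mol, which counts as about the same.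

Where does the step lead? The path ends with a -34.4 kcal/mol reaction energy in electronic energy between the minima at the two ends of the path at ωB97M-V/def2-TZVP//B3LYP-D3(BJ)/def2-SVP in the gas phase. The geometry's own level records a -41.3 kcal/mol reaction energy in electronic energy between the minima at the two ends of the path at B3LYP-D3(BJ)/def2-SVP in the gas phase. The separated products show a -29.0 kcal/mol reaction energy in electronic energy between the separate, relaxed molecules of the two sides at ωB97M-V/def2-TZVP//B3LYP-D3(BJ)/def2-SVP in the gas phase. The blind forecast of -30.0 kcal/mol for the reaction energy in electronic energy between the separate, relaxed molecules of the two sides at ωB97M-V/def2-TZVP//B3LYP-D3(BJ)/def2-SVP in the gas phase lies 1.0 kcal/mol under the calculated value and counts as a hit.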